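The groups at the reacting atoms can be read straight off the drawing: `O=S(=O)(c1ccccc1)[CH:3]=[N+:1]=[N-:5].CO[C:9]#[CH:8]>>CO[C:9]1=[CH:8][N:5]=[N:1][C@H:3]1S(=O)(=O)c1ccccc1`. In the diazo compound, C3 bears one hydrogen and a phenylsulfonyl group, joined through its sulfur, which also carries two oxygens and the benzene ring. C3 is double-bonded to N1, and N1 is double-bonded to the terminal N5. The formal plus charge stands on N1 and the formal minus charge on N5. In the alkyne, C9 bears a methoxy group, joined through its oxygen, and C8 bears one hydrogen. C9 and C8 are joined by a triple bond.

The step drawn here, read from left to right, is a 1,3-dipolar cycloaddition of a diazo compound to an alkyne.

Which atoms of the two molecules meet? The product answers by its connections. C3-C9 is a new bond, and N5-C8 is a new bond. The carbon with the sulfonyl group is thus joined to the carbon with the methoxy group, while the terminal nitrogen is joined to the carbon with the hydrogen. Two bonds form in this step.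

What becomes of the bonds already present? C3-N1 drops to a single bond. C9-C8, triple in the alkyne, is a double bond in the product. N5-N1 is drawn as a double bond on both sides of the arrow. Both molecules stay whole, and no atom leaves either of them.

What does the product look like as drawn? It has a five-membered ring of C3, N1, N5, C8 and C9. C3 now has four single bonds: to N1, to C9, to sulfur and to its hydrogen. C9 still bears the methoxy group, and C8 still bears its hydrogen. The formal charges of the diazo group are gone, and the sulfonyl group and its benzene ring are drawn unchanged.

What do the reacting atoms form at the saddle point? There, C3, N1, N5, C8 and C9 form a ring of five atoms.

A bond's progress is the share made of its change in Wiberg bond order from end to end of the path; the energies, electronic, in the gas phase, at B3LYP-D3(BJ)/def2-SVP, count from the complex of the two partners. 18.9 kcal/mol up to the saddle point, -57.1 kcal/mol from end to end of the path. The saddle point in numbers: C3-C9 2.20 Å (bond order 0.30) and N5-C8 2.38 Å (bond order 0.24).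

At the saddle point the two forming bonds have come 25% of their way on the mean; its class, 233 steps computed alike, has a median of 27%, with eight of ten from 23% to 30%: this step lies inside that span. Cut in two at their median reaction energy, -44.0 kcal/mol, these steps part so: the more downhill half has its saddle points at a median of 25%, the other half at 28%: in this class the bonds have come less far at the saddle points of the more downhill steps; this step is of the more downhill half. Three classes, computed alike and ordered by their median reaction energies, each with that median and, behind it, the median of how far the bonds have come at its saddle points: this step's own class, 233 steps: -44.0 kcal/mol, 27%; 299 steps of the kind a 1,3-dipolar cycloaddition of a sulfine (a thiocarbonyl oxide) to an alkene: -30.6 kcal/mol, 37%; 71 steps of the kind a 1,3-dipolar cycloaddition of nitrous oxide to an alkene: +0.9 kcal/mol, 42%. In this step's class the bonds have come within 4 points of the class's median in eight of ten or more of the steps: so much to allow for on a next step of the class; less far the more downhill that next step is. At the more reliable ωB97M-V/def2-TZVP the median reaction energy for the 1,3-dipolar cycloaddition of a sulfine to an alkene would be about -27 kcal/mol in place of -30.6 kcal/mol. At ωB97M-V/def2-TZVP the median reaction energy for the 1,3-dipolar cycloaddition of nitrous oxide to an alkene would be about -5 kcal/mol in place of +0.9 kcal/mol, so over half of the steps counted for it are downhill, not uphill.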